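Student: How high is the barrier when `C=C=O` adds to `C=CN(C)O` to give `C#COCCN(C)O`, and what does the saddle point look like?

The forecaster pictured, on seeing the structures, a ring at the transition state in which the ketene hands over a hydrogen at one end and bonds through its oxygen at the other. Let me set the labels down, and then go on with that reasoning. The labelled reaction is `[CH2:9]=[C:6]=[O:8].CN(O)[CH:3]=[CH2:4]>>CN(O)[CH2:3][CH2:4][O:8][C:6]#[CH:9]`. Reading the drawn structures, C3-H9 forms, C4-O8 forms, and C9-H9 breaks. The reacting atoms C3, C4, O8, C6, C9 and H9 make a ring of six atoms at the transition state.

Now the reasoning toward the barrier. The forecaster argued that the ring would have to take in the nearly linear unit of C9, C6 and O8, and that this unit would have to bend strongly. It reasoned that a hydrogen on the ketene carbon should be a poor one to give away. The forecaster thought that the polarity of the two partners should be mismatched. In the forecaster's view the alkene should be nucleophilic at the terminal C4, whereas that carbon would have to bond to an oxygen that it judged electron-rich. The forecaster assumed that C3 would be the less basic site for the hydrogen, so that the nitrogen lone pair should give scant help. From these three reasons the forecaster concluded that the barrier should be a high one, of the kind it expected for related group transfers.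

For the geometry, the forecaster expected H9 to be shared between C9 and C3, somewhere near the middle between them. It reasoned that the carbon-oxygen bond would be the less developed of the two new bonds at the saddle point. The forecaster judged that a high barrier and two partly made bonds should mean a central transition state.

The saddle point and the energies are the RGD1 data set's: electronic energies at B3LYP-D3/TZVP in the gas phase, each side as the set optimised it, each molecule on its own. The set assigned the saddle point to this reaction with a trained classifier and reports no path followed from it at a DFT level. Bond orders (Wiberg, IAO basis) and IAO charges are ours, at B3LYP-D3(BJ)/def2-SVP on the set's geometries.

Take the geometry of the ring to begin with. For the hydrogen and its new partner the optimised structure has C3-H9 at 1.26 Å at the transition state; the forecast of 1.45 Å for C3-H9 is 0.19 Å longer than the calculated value. The bond that H9 gives up appears as C9-H9 at 1.60 Å. Across the ring, the oxygen end shows C4-O8 at 2.11 Å, and here the forecast of 1.95 Å for C4-O8 is 0.16 Å shorter than the calculated value.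

The bond orders describe the same picture in another currency. On the two new bonds: the bond order of C3-H9 at the transition state, 0.59, is larger than that of C4-O8, 0.33. As shares of each bond's change, C3-H9 has made 64% of its change in bond order at the transition state, and C4-O8 has made 37% of its change in bond order. For the breaking bond, C9-H9 has made 73% of its change in bond order. One more figure belongs here: on average the three forming and breaking bonds stand at 58% of their change in bond order. As to where the saddle point stands between the two sides, the blind forecast that the transition state would be central holds: the saddle point is central.

That leaves your question about the energies. Comparing product and reactants, the calculation finds a 23.0 kcal/mol reaction energy. For the way back there is a reverse barrier of 31.1 kcal/mol above the product. In the forward direction the saddle point stands as a 54.1 kcal/mol barrier above the separate reactants, and the blind forecast of 58.0 kcal/mol for the barrier lies 3.9 kcal/mol over the calculated value.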